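Student: My notes give several barriers for one saddle point, so which number is the barrier?

Tutor: Take one step and read it: `CC(C)(C)S(=O)(=O)[N:7]=[S@@:3](C)[CH2:4][CH3:8]>>[CH2:8]=[CH2:4].CC(C)(C)S(=O)(=O)[NH:7][S:3]C`. The H8-N7 bond forms, while H8-C8 and C4-S3 break. H8 moves from C8 to N7. C8-C4 rises to a double bond, S3-N7 drops to a single bond, and the products are `C=C` and `C[S:3][NH:7]S(=O)(=O)C(C)(C)C`. The methyl group stays on S3 and the sulfonyl group stays on N7. As drawn, from left to right, this step is a syn elimination of a sulfilimine over five centres, the nitrogen taking the beta hydrogen, giving an alkene and a sulfenamide.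

A barrier is a difference between two energies, so two things have to be pinned down. From which structure is it counted? Which level of theory supplies the energies?

Let us fix a reference: here the level is ωB97M-V/def2-TZVP//B3LYP-D3(BJ)/def2-SVP in the gas phase, energies are told in electronic energy and a barrier is measured from the reactant at its lowest located minimum, save where something else is named. On that footing the calculation gives a barrier of 34.3 kcal/mol above the reactant at its lowest located minimum, in electronic energy at ωB97M-V/def2-TZVP//B3LYP-D3(BJ)/def2-SVP in the gas phase.

Now the starting point. The path has a minimum at its reactant end, and that is a starting point of its own. From there the step shows a barrier of 34.3 kcal/mol above the minimum at the reactant end of the path, in electronic energy at ωB97M-V/def2-TZVP//B3LYP-D3(BJ)/def2-SVP in the gas phase.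

Next, keep the geometries and change the level of theory. On the geometries optimised at B3LYP-D3(BJ)/def2-SVP, the saddle point's and those of the minima on both sides, the barrier in electronic energy above the reactant at its lowest located minimum in the gas phase comes to 25.2 kcal/mol at B3LYP-D3(BJ)/def2-SVP, 33.6 kcal/mol at M06-2X/def2-TZVP, 29.8 kcal/mol at ωB97X-D/6-311+G(d,p), 33.9 kcal/mol at ωB97X-D/def2-TZVP and 34.3 kcal/mol at ωB97M-V/def2-TZVP.

The level of the geometries can serve as the yardstick for each of the others. Set against B3LYP-D3(BJ)/def2-SVP, M06-2X/def2-TZVP//B3LYP-D3(BJ)/def2-SVP raises the barrier, counted from the reactant at its lowest located minimum, by 8.4 kcal/mol; both barriers are in electronic energy in the gas phase. In the next comparison, set against B3LYP-D3(BJ)/def2-SVP, ωB97X-D/6-311+G(d,p)//B3LYP-D3(BJ)/def2-SVP raises the barrier, counted from the reactant at its lowest located minimum, by 4.6 kcal/mol; both barriers are in electronic energy in the gas phase. The last comparison is this one: set against B3LYP-D3(BJ)/def2-SVP, ωB97X-D/def2-TZVP//B3LYP-D3(BJ)/def2-SVP raises the barrier, counted from the reactant at its lowest located minimum, by 8.7 kcal/mol; both barriers are in electronic energy in the gas phase.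

Where does the step lead? The step ends with a reaction energy of -4.0 kcal/mol between the minima at the two ends of the path, in electronic energy at B3LYP-D3(BJ)/def2-SVP in the gas phase. The same step carries a reaction energy of 0.9 kcal/mol between the minima at the two ends of the path, in electronic energy at ωB97M-V/def2-TZVP//B3LYP-D3(BJ)/def2-SVP in the gas phase.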